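The reaction `COC(=O)C[C:7]#[N+:4][S-:5].c1cc([CH:8]=[CH2:2])cs1>>COC(=O)C[C:7]1=[N:4][S:5][C@@H:8](c2ccsc2)[CH2:2]1` has to make two bonds, C7-C2 and S5-C8, and what it has to give up is multiple-bond character at C7-N4 and C2-C8. The step drawn here, read from left to right, is a 1,3-dipolar cycloaddition of a nitrile sulfide to an alkene.

On the left stands a nitrile sulfide with a methyl ester in its side chain. C7 is triply bonded to N4, N4 bears a formal positive charge, and the terminal S5 bears a formal negative charge. C7 also carries a methylene group, whose other bond goes to the carbonyl carbon of the ester. The partner is an alkene attached to a thiophene. C8 bears one hydrogen and is joined to a thiophene ring carbon that has no bond to the ring sulfur, while C2 is the terminal methylene end of the alkene.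

The product contains a new five-membered ring with one nitrogen and one sulfur among its atoms. Its ring atoms run in the order C7, N4, S5, C8, C2, and C2 closes back onto C7. C7-N4, triple on the left, is a double bond in the product, and C2-C8 drops to a single bond. N4 and S5 carry no formal charge on the product side. C8 now bears S5, C2, the thiophene ring and its hydrogen, and it is a stereocentre, drawn with one defined configuration. C2 is a ring methylene group, and C7 keeps its side chain as the substituent on the ring.

The geometries come from B3LYP-D3(BJ)/def2-SVP and stay the same at both levels; electronic energies in the gas phase are used throughout; each reaction energy is taken between the separate, relaxed molecules of the two sides. From B3LYP-D3(BJ)/def2-SVP to B3LYP-D3(BJ)/def2-TZVP this step's reaction energy goes from -47.4 kcal/mol to -43.3 kcal/mol, a shift of +4.1 kcal/mol. Within the class, over 792 counted steps, the same change of level shifts the reaction energy by +3.6 kcal/mol in the median, by +2.7 kcal/mol to +4.7 kcal/mol in eight of ten; this step is among those counted and lies inside that span. As to a further step of the class, the estimate of the reaction energy at B3LYP-D3(BJ)/def2-TZVP is the value at B3LYP-D3(BJ)/def2-SVP plus 3.6 kcal/mol, usually to within 1.1 kcal/mol, that span's farthest reach from its median; the margin is on the shift between the two levels alone, not on how accurate either level is. This step by the rule: -47.4 kcal/mol plus 3.6 kcal/mol comes to -43.8 kcal/mol, against -43.3 kcal/mol at B3LYP-D3(BJ)/def2-TZVP, 0.5 kcal/mol away, inside the margin.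

How often such an estimate holds was counted on some computed cases of the class; for further cases it may hold less often.

This step's reaction energy is better taken from ωB97M-V/def2-TZVP, which on the same geometries gives -54.2 kcal/mol.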